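Bonds to make and break, read off `CO[B:2](OC)[CH2:8]/[CH:5]=[CH:9]/Cl.FC(F)C[CH:7]=[O:3]>>CO[B:2](OC)[O:3][C@@H:7](CC(F)F)[C@@H:9](Cl)[CH:5]=[CH2:8]`: C9-C7 and B2-O3 form, C8-B2 breaks. As drawn, from left to right, this step is an allylboration of an aldehyde.

Left side first, two separate neutral molecules. In the boron partner, B2 carries two methoxy groups and one carbon, the methylene C8. C8 is joined to C5, and C5 is double-bonded to C9, which bears a chlorine and a hydrogen. Keep that straight: the carbon holding boron and the carbon holding chlorine are the two ends of the three-carbon chain. The other partner is an aldehyde of three carbons. C7 is the carbonyl carbon, double-bonded to O3 and carrying a hydrogen, and its chain runs through a methylene to a difluoromethyl group.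

Right side: one molecule, with the same atoms as the two partners and nothing split off. B2 is now bound to three oxygens, O3 being the new one, which makes this a borate ester. O3-C7 drops to a single bond. C7 carries O3, a hydrogen, the methylene of the difluoroethyl chain, and C9. The new carbon-carbon bond therefore sits at the chlorine-bearing end of the chain. C9-C5 drops to a single bond and C5-C8 rises to a double bond, leaving a vinyl group on C9 with C8 as its methylene end. C9 carries chlorine, hydrogen, C5 and C7. C7 and C9 are neighbouring stereocentres, each with four different groups and each drawn with a defined configuration.

The geometries come from B3LYP-D3(BJ)/def2-SVP and stay the same at both levels; electronic energies in the gas phase are used throughout; a reaction energy is the difference between the separate, relaxed molecules of the two sides. From B3LYP-D3(BJ)/def2-SVP to B3LYP-D3(BJ)/def2-TZVP this step's reaction energy goes from -48.5 kcal/mol to -42.3 kcal/mol: a shift of +6.2 kcal/mol. Within the class, over 98 counted steps, shifts run from +5.1 kcal/mol to +6.9 kcal/mol in eight cases of ten, with a median of +6.1 kcal/mol; this step, one of those counted, lies inside that span. For a further step in this class, the estimate of the reaction energy at B3LYP-D3(BJ)/def2-TZVP is the value at B3LYP-D3(BJ)/def2-SVP plus 6.1 kcal/mol, give or take 1.0 kcal/mol, that span's farthest reach from its median; the margin is on the shift between the two levels alone, not on how accurate either level is. Worked on this step, -48.5 kcal/mol plus 6.1 kcal/mol makes -42.4 kcal/mol; at B3LYP-D3(BJ)/def2-TZVP the calculation gives -42.3 kcal/mol; the difference, 0.1 kcal/mol, is inside the margin.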